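Look with me at the five-membered ring of `COC[C@:5]1(C)[CH:6]=[CH:4][CH2:7][S:9]1(=O)=O`. C5 carries a methyl group and a methoxymethyl group, and it is bonded to S9. C7, the other carbon on S9, is a methylene carbon. S9 itself bears two oxygens. Between C5 and C7 you find C6 and C4, joined by the ring's double bond.

Now you can read the whole step as drawn: `COC[C@:5]1(C)[CH:6]=[CH:4][CH2:7][S:9]1(=O)=O>>COC/[C:5](C)=[CH:6]/[CH:4]=[CH2:7].O=[S:9]=O`. What has to change? C5-S9 breaks and C7-S9 breaks, and S9 leaves with its two oxygens. C5-C6 rises to a double bond, C4-C7 rises to a double bond, and C6-C4 drops to a single bond. The methyl and methoxymethyl groups stay on C5, and the four carbons remain a chain.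

As drawn, from left to right, this step is a cheletropic loss of sulfur dioxide from a 3-sulfolene to a diene.

Where do the structures come from? The saddle point and the minima on both sides were optimised at B3LYP-D3(BJ)/def2-SVP, and each further level here is a single point on those same structures. That leaves two open questions for you. How high is the barrier of this step, and how far does the number differ from one level to the next?

Energies are given in electronic energy at B3LYP-D3(BJ)/def2-SVP in the gas phase, unless something else is named, and a barrier is counted from the reactant at its lowest located minimum. For this step, the calculation gives a barrier in electronic energy above the reactant at its lowest located minimum at B3LYP-D3(BJ)/def2-SVP in the gas phase that comes to 23.8 kcal/mol. The two sides of the reaction come with a reaction energy of 10.3 kcal/mol in electronic energy between the separate, relaxed molecules of the two sides at B3LYP-D3(BJ)/def2-SVP in the gas phase.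

Now hold the structures and change the level. What does the first single point say? It yields a barrier in electronic energy above the reactant at its lowest located minimum at B3LYP-D3(BJ)/6-31G(d)//B3LYP-D3(BJ)/def2-SVP in the gas phase that comes to 26.0 kcal/mol. For the two sides you get a reaction energy of 12.0 kcal/mol in electronic energy between the separate, relaxed molecules of the two sides at B3LYP-D3(BJ)/6-31G(d)//B3LYP-D3(BJ)/def2-SVP in the gas phase. In electronic energy in the gas phase, the change from B3LYP-D3(BJ)/def2-SVP to B3LYP-D3(BJ)/6-31G(d)//B3LYP-D3(BJ)/def2-SVP raises the barrier, counted from the reactant at its lowest located minimum, by 2.2 kcal/mol.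

Next comes a second single point. What do you read there? This single point has a barrier in electronic energy above the reactant at its lowest located minimum at B3LYP/6-31G(d)//B3LYP-D3(BJ)/def2-SVP in the gas phase that comes to 24.5 kcal/mol. The two sides stand at a reaction energy of 2.0 kcal/mol in electronic energy between the separate, relaxed molecules of the two sides at B3LYP/6-31G(d)//B3LYP-D3(BJ)/def2-SVP in the gas phase. In electronic energy in the gas phase, the change from B3LYP-D3(BJ)/def2-SVP to B3LYP/6-31G(d)//B3LYP-D3(BJ)/def2-SVP moves the barrier, counted from the reactant at its lowest located minimum, by 0.7 kcal/mol, which counts as about the same.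

One level remains. What does it give for the same saddle point? Its single point yields a barrier in electronic energy above the reactant at its lowest located minimum at M06-2X/6-31G(d)//B3LYP-D3(BJ)/def2-SVP in the gas phase that comes to 34.6 kcal/mol. The two sides come with a reaction energy of 17.7 kcal/mol in electronic energy between the separate, relaxed molecules of the two sides at M06-2X/6-31G(d)//B3LYP-D3(BJ)/def2-SVP in the gas phase. In electronic energy in the gas phase, the change from B3LYP-D3(BJ)/def2-SVP to M06-2X/6-31G(d)//B3LYP-D3(BJ)/def2-SVP raises the barrier, counted from the reactant at its lowest located minimum, by 10.8 kcal/mol.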